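`C/[N+:4]([CH2-:1])=[CH:9]/C#N.C[N:8]=[CH2:5]`

We start at the board with the groups on the reacting atoms: a cyano group on C9, methyl groups on N4 and N8, and methylene ends at C1 and C5, all as drawn in `C/[N+:4]([CH2-:1])=[CH:9]/C#N.C[N:8]=[CH2:5]>>C[N:4]1[CH2:1][N:8](C)[CH2:5][C@@H:9]1C#N`. In the left-hand molecule, N4 bears the formal positive charge and C1 the formal negative charge, and C9 also carries one hydrogen. As drawn, from left to right, this step is a 1,3-dipolar cycloaddition of an azomethine ylide to an imine. Partner A is `[CH2-:1]/[N+:4](C)=[CH:9]\C#N`, which bears C1, N4 and C9, and partner B is `[CH2:5]=[N:8]C`, which bears C5 and N8.

Two bonds form, C9-C5 and C1-N8, and C5-N8 and N4-C9 each drop to a single bond. The product as drawn holds a five-membered ring, with the cyano group still on its carbon and both methyl groups still on their nitrogens. That leaves us several things to ask. How long are the new contacts at the transition state? Does one of the two new bonds stand further along than the other? Which partner hands over electrons, and what does it cost to bend each partner into shape? How high is the climb, and where does the step end?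

Let us go to the saddle point. The optimised exo transition state has lengths of 2.32 Å for C9-C5 and 2.18 Å for C1-N8 at the transition state. At the end of the path we find a C9-C5 distance of 1.53 Å at the product end of the path and a C1-N8 distance of 1.46 Å. To say how far each bond has come, we need a yardstick: by bond order is meant the Wiberg bond order in the IAO basis, by charge the IAO charge, at B3LYP-D3(BJ)/def2-SVP. The two new bonds show a C9-C5 bond order of 0.32 at the transition state and a C1-N8 bond order of 0.33. At the transition state, C1-N8 and C9-C5 are about equally far along, with a synchronicity of 1.00 at the transition state. Turning to the bonds already present, the calculation has a C5-N8 bond order of 1.61 at the transition state and a C1-N4 bond order of 1.41. Where between the two ends does this structure lie? On average the two forming bonds stand at 32% of their change in bond order, and this is an early transition state. Along the path the bonds change in one stage.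

Now for the electrons. In the computed structure, partner A has given up 0.10 e of charge at the transition state, and partner B has taken up 0.10 e of charge at the transition state. Among the frontier orbitals, the gap from the HOMO of partner A to the LUMO of partner B at B3LYP-D3(BJ)/def2-SVP, 5.0 eV, is smaller than the gap from the HOMO of partner B to the LUMO of partner A at B3LYP-D3(BJ)/def2-SVP, 5.5 eV.

We turn to the energies. Here the level is PBE0-D3(BJ)/def2-TZVP//B3LYP-D3(BJ)/def2-SVP in the gas phase, energies are told in electronic energy and a barrier is measured from the separated molecules, save where something else is named. What does the bending cost? The electronic distortion energy of partner B at B3LYP-D3(BJ)/def2-SVP in the gas phase, 5.8 kcal/mol, is smaller than that of partner A, 12.4 kcal/mol. Against that cost stands an electronic interaction energy of -17.4 kcal/mol between the two distorted partners at the transition state at B3LYP-D3(BJ)/def2-SVP in the gas phase.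

How high is the climb? The calculation gives a barrier of 1.6 kcal/mol above the separated molecules, in electronic energy at PBE0-D3(BJ)/def2-TZVP//B3LYP-D3(BJ)/def2-SVP in the gas phase. The same saddle point also stands at a barrier of 7.3 kcal/mol above the complex of the two partners, in electronic energy at PBE0-D3(BJ)/def2-TZVP//B3LYP-D3(BJ)/def2-SVP in the gas phase. And where does the step end? The computed path arrives at a reaction energy that comes to -52.3 kcal/mol between the separate, relaxed molecules of the two sides, in electronic energy at PBE0-D3(BJ)/def2-TZVP//B3LYP-D3(BJ)/def2-SVP in the gas phase.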